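Which bonds have to be made and broken on the way across this reaction, `O=[c:6]1[o:9][n:5][c:3](-[c:1]2ccccc2Br)[o:4]1>>O=[C:6]=[O:9].Brc1cccc[c:1]1[N:5]=[C:3]=[O:4]`?

The step drawn here, read from left to right, is a loss of carbon dioxide from a dioxazolone to an isocyanate (the Lossen type). Let us take the bonds by their labels. One bond is new on the product side: C1-N5 forms. Three bonds are gone: C1-C3 breaks, N5-O9 breaks and C6-O4 breaks. C3-O4 rises to a double bond, and O9-C6 rises to a double bond.

Now the molecules. The left side is a single molecule, built on a five-membered ring of two carbons, two oxygens and one nitrogen. In that ring, C6 is bonded to O9 and O4, and N5 stands between O9 and C3. C6 also carries a carbonyl oxygen outside the ring. C3 carries a benzene ring through C1, and the ring carbon next to C1 bears a bromine atom.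

The right side holds two molecules. One is carbon dioxide, where C6 is doubly bonded to O9 and to the former carbonyl oxygen. The other is the isocyanate, where C1 has passed from C3 to N5. In it, N5 has C1 and C3 as neighbours, and C3 has N5 and O4.

The energies are electronic, in the gas phase; each reaction energy is taken between the separate, relaxed molecules of the two sides; the two levels differ in how the energy is computed, not in the structures: the geometries are those of B3LYP-D3(BJ)/def2-SVP. The reaction energy of this step is -49.6 kcal/mol at B3LYP/def2-SVP, -46.3 kcal/mol at B3LYP-D3(BJ)/def2-SVP: a shift of +3.3 kcal/mol. In this class, with 256 steps counted, the median shift is +3.5 kcal/mol and eight of ten fall between +3.2 kcal/mol and +4.2 kcal/mol; this step, one of those counted, lies inside that span. For a further step of this class, the class's rule gives that step's reaction energy at B3LYP-D3(BJ)/def2-SVP as the one at B3LYP/def2-SVP plus 3.5 kcal/mol, with a margin of 0.7 kcal/mol, as far as that span reaches from the median; the margin tells how well the one level can stand in for the other in this class, not how accurate either is. This step by the rule: -49.6 kcal/mol plus 3.5 kcal/mol comes to -46.1 kcal/mol, against -46.3 kcal/mol at B3LYP-D3(BJ)/def2-SVP; the two values lie 0.2 kcal/mol apart, inside the margin.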